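`[Rh+2:1]<-1<-2<-3<-4(<-[c]5([c-]4([c]1([c]2([c]35C)C)C)C)C)(<-[n:3]1c(N(C)C2CCCC2)c2ccccc2nc1-c1[cH:5]nccc1)[O:2]C(C)=[O:6]`

The organic partner is a quinazoline, held on Rh1 through its ring nitrogen N3. N3 stands between the ring carbon that carries an amino group with methyl and cyclopentyl on it and the ring carbon that carries a pyridine ring. That pyridine ring holds C5, which bears H5 and sits between the pyridine nitrogen and the carbon joined to the quinazoline. The whole step reads `[Rh+2:1]<-1<-2<-3<-4(<-[c]5([c-]4([c]1([c]2([c]35C)C)C)C)C)(<-[n:3]1c(N(C)C2CCCC2)c2ccccc2nc1-c1[cH:5]nccc1)[O:2]C(C)=[O:6]>>[Rh+2:1]<-1<-2<-3<-4<-5([c:5]6c(-c7nc8c(c(N(C)C9CCCC9)[n:3]57)cccc8)cccn6)(<-[c]5([c]1([c]4([c-]2(C)[c]35C)C)C)C)<-[O:2]=C(C)[OH:6]`.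

The neural network potential OrbMol v2 produced both geometries and energies. An arrow shows a ligand atom that lends electrons to the metal, and neighbouring carbons with arrows are held side-on as one unit. At the start Rh1 bears pentamethylcyclopentadienyl and acetate. The acetate is attached to Rh1 through O2, and O6 stands at its far end, off the metal. The step is a carbon-hydrogen cleavage at rhodium in which a bound carboxylate takes the hydrogen. In the drawing Rh1-C5 and H5-O6 form while C5-H5 breaks. In the final form a ring runs through Rh1, N3 and C5, and acetic acid stays on the metal through O2, with the former H5 now on O6. At the start C5 touches Rh1, though no bond is drawn.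

The drawing leaves the shape open. How far does Rh1 stand from C5 at each point? Before the step Rh1-C5 is 2.66 Å, at the saddle point 2.21 Å, after the step 2.00 Å. How is H5 shared between its old and new partners? C5-H5 is 1.09 Å before the step and 1.29 Å in the transition state, and H5-O6 is 1.38 Å at the saddle point and 0.98 Å after the step. Along what line does H5 travel? At the transition state the angle C5-H5-O6 comes to 157°. How does the acetate hold the metal meanwhile? At the transition state Rh1-O2 comes to 2.13 Å; it is 2.06 Å before the step and 2.20 Å after the step. What angles does C5 make at the metal with its neighbours? At the saddle point the angle O2-Rh1-C5 comes to 97°. At the saddle point the angle N3-Rh1-C5 is 77°, after the step 79°.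

The energies need their terms stated first. OrbMol v2 was fitted to ωB97M-V/def2-TZVPD, and a small network taught at that level on similar steps corrected its electronic energies. The complex is a singly charged cation, computed without a counterion. Opening the carboxylate chelate comes before this step and is not in the barrier. Zero-point energy is missing from the electronic energies, while a hydrogen moves in this step. The zero is the starting minimum, in gas-phase electronic energy. This step has a barrier of 5.9 kcal/mol. A single initial conformer lies behind the barrier. Counted from the start, the final form is 16.6 kcal/mol lower, and the final form faces an activation barrier of 22.5 kcal/mol for the way back.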